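The forecaster saw the drawn reactant `C=C/C=C\[C@@H](C)C(F)(F)C(F)(F)F`, the drawn product `C/C=C\C=C(\C)C(F)(F)C(F)(F)F` and the list of bonds that change, and it saw no number from any calculation. The labelled reaction is `C[C@@H:6](C(F)(F)C(F)(F)F)/[CH:9]=[CH:3]\[CH:8]=[CH2:7]>>C/[C:6](C(F)(F)C(F)(F)F)=[CH:9]/[CH:3]=[CH:8]\[CH3:7]`. As drawn, H6 sits on C6, a saturated carbon that also carries a methyl group and the pentafluoroethyl group. C6 is joined to C9, and the chain runs on through C3 and C8 to the methylene end C7. H6-C6 breaks and H6-C7 forms. Between the two ends, C6-C9 rises to a double bond and C9-C3 drops to a single bond. Likewise C3-C8 rises to a double bond and C8-C7 drops to a single bond. Nothing is added and nothing leaves.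

The forecaster pictured the hydrogen passing from one end of the chain to the other while the double bonds move along by one position. The forecaster reasoned that the groups on the carbon giving up the hydrogen would act against each other. It thought that the alkyl group should ease the shift, and it thought that the fluorinated group should cost something. The barrier was therefore expected to lie close to that of the unsubstituted parent shift. The forecaster argued that the hydrogen should be shared about equally between the two end carbons at the saddle point. The breaking bond was expected to be stretched somewhat less than the forming bond remained open. The forecaster judged the two distances too close for any label other than central.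

The geometry comes before the energies. At the start, the optimised structure has an H6-C6 distance of 1.10 Å at the reactant end of the path. At the saddle point the same hydrogen stands at an H6-C6 distance of 1.46 Å at the transition state. On this breaking bond, the forecast of 1.40 Å for H6-C6 came out 0.06 Å too short, which counts as a hit. Toward the other carbon the structure shows an H6-C7 distance of 1.40 Å. The forecast of 1.46 Å for H6-C7 came out 0.06 Å too long, which counts as a hit. The guess that the breaking bond would be the shorter of the two did not hold, however.

How far each bond has come is a matter of bond orders, and the charges are IAO charges and the bond orders are of Wiberg's kind, in the IAO basis, at B3LYP-D3(BJ)/def2-SVP. By that count H6-C6 stands at 54% of its change in bond order at the transition state, and H6-C7 stands at 51% of its change in bond order. For the pair, the two forming and breaking bonds have made 52% of their change in bond order on average. The carbon chain has C6-C9 with a bond order of 1.31 and C9-C3 with a bond order of 1.49. As for where the saddle point lies along the path, the blind forecast that the transition state would be central holds: the saddle point is central.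

The height of the climb remains. For the energies, what follows is free energy (low modes after Grimme, 1 atm) at ωB97M-V/def2-TZVP on geometries from B3LYP-D3(BJ)/def2-SVP in the gas phase wherever nothing else is named, with each barrier counted from the reactant at its lowest located minimum. The geometry's own functional yields a barrier in free energy (low modes after Grimme, 1 atm) above the reactant at its lowest located minimum at B3LYP-D3(BJ)/def2-SVP in the gas phase that comes to 35.4 kcal/mol. In the calculation the reference value is a barrier in free energy (low modes after Grimme, 1 atm) above the reactant at its lowest located minimum at ωB97M-V/def2-TZVP//B3LYP-D3(BJ)/def2-SVP in the gas phase that comes to 40.3 kcal/mol. The blind forecast of 35.0 kcal/mol for the barrier in free energy (low modes after Grimme, 1 atm) above the reactant at its lowest located minimum at ωB97M-V/def2-TZVP//B3LYP-D3(BJ)/def2-SVP in the gas phase came out 5.3 kcal/mol too low.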